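The groups on the reacting atoms can be read off `C/[N+:3]([CH2-:6])=[CH:5]/C#N.C[C:8](C)=[CH2:9]>>C[N:3]1[CH2:6][C:8](C)(C)[CH2:9][C@@H:5]1C#N`. As drawn, from left to right, this step is a 1,3-dipolar cycloaddition of an azomethine ylide to an alkene.

What sits along the ylide? C5 bears one hydrogen and a cyano group, and the drawing joins it by a double bond to N3. N3 bears a methyl group and the formal positive charge. C6 is a methylene carbon bonded to N3, with the formal negative charge.

What sits on the alkene? C8 bears two methyl groups, and C9 is a methylene end.

Which bonds change? C5-C9 forms, joining the carbon with the cyano group to the methylene end of the alkene. C6-C8 forms, joining the methylene carbon of the ylide to the carbon with the two methyl groups. C9-C8 and N3-C5 each drop to a single bond.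

What does the product look like? N3, C6, C8, C9 and C5 stand in a five-membered ring. N3 is drawn with no formal charge, and C5 is a stereocentre with one configuration drawn.

The barriers told here are electronic energies, all at B3LYP-D3(BJ)/def2-SVP; every structure stays as optimised in the gas phase; a solvent model changes the energy alone; a barrier is counted from the separated molecules. From the gas phase to a conductor-like polarizable continuum model of acetonitrile this step's barrier goes from 2.9 kcal/mol to 5.8 kcal/mol, and the shift is +2.9 kcal/mol. With 112 steps of this class counted, the same change of medium shifts the barrier by +2.4 kcal/mol in the median, and by +1.7 kcal/mol to +3.5 kcal/mol in eight of ten; this step, itself counted, lies within that span. With a further step of the class in view, add 2.4 kcal/mol to its barrier in the gas phase to estimate the one in the conductor-like model of acetonitrile, the margin being 1.1 kcal/mol, the farthest that the span runs from its median; the margin takes up the spread of the shift: how near a continuum model comes to a real solvent is another matter. Carried out on this step, the rule gives 2.9 kcal/mol plus 2.4 kcal/mol, that is 5.3 kcal/mol, while the conductor-like model of acetonitrile gives 5.8 kcal/mol, and that leaves 0.5 kcal/mol, inside the margin; the barrier in the gas phase, left as it is, lies 2.9 kcal/mol from the value computed in the conductor-like model of acetonitrile.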